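Start with the two molecules as drawn. The diene `Br/[CH:6]=[CH:1]/[CH:8]=[CH2:5]` carries a bromine on C6, one of its two ends; the other end, C5, is a plain methylene carbon. Between them lie C1 and C8, each bearing only hydrogen. The partner `O=C1OC(=O)[CH:9]=[CH:7]1` is a five-membered cyclic anhydride, and each carbon of its double bond, C7 and C9, sits next to a carbonyl group.

To reach `O=C1OC(=O)[C@H:9]2[C@H:6](Br)[CH:1]=[CH:8][CH2:5][C@@H:7]12`, C5-C7 forms and C6-C9 forms. C5-C8, C1-C6 and C7-C9 each drop to a single bond, while C8-C1 rises to a double bond. The brominated carbon C6 ends up bonded to C9, beside the ring fusion. At the saddle point the reacting atoms form a ring of six atoms, and the arrangement studied is the exo one. The geometries come from B3LYP-D3(BJ)/def2-SVP.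

How high is the barrier for this step, what does each of the other levels give for it, and how far does each number stand from that of the geometry's own level?

On conventions: energies are given in electronic energy at B3LYP-D3(BJ)/def2-SVP in the gas phase, unless something else is named, and a barrier is counted from the separated molecules. The optimised saddle point comes with a 9.3 kcal/mol barrier in electronic energy above the separated molecules at B3LYP-D3(BJ)/def2-SVP in the gas phase. Keeping the name of the method and exchanging the basis set, one obtains a 9.1 kcal/mol barrier in electronic energy above the separated molecules at B3LYP-D3(BJ)/6-31G(d)//B3LYP-D3(BJ)/def2-SVP in the gas phase. Next in the list stands a 7.6 kcal/mol barrier in electronic energy above the separated molecules at PBE0-D3(BJ)/def2-SVP//B3LYP-D3(BJ)/def2-SVP in the gas phase. Then come the two levels with the triple-zeta basis, beginning with a 15.6 kcal/mol barrier in electronic energy above the separated molecules at M06-2X/def2-TZVP//B3LYP-D3(BJ)/def2-SVP in the gas phase. The remaining one yields a 16.4 kcal/mol barrier in electronic energy above the separated molecules at ωB97M-V/def2-TZVP//B3LYP-D3(BJ)/def2-SVP in the gas phase.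

What does the product side look like? The calculation finds a reaction energy of -48.0 kcal/mol in electronic energy between the separate, relaxed molecules of the two sides at B3LYP-D3(BJ)/def2-SVP in the gas phase. With the other basis set there is a reaction energy of -47.4 kcal/mol in electronic energy between the separate, relaxed molecules of the two sides at B3LYP-D3(BJ)/6-31G(d)//B3LYP-D3(BJ)/def2-SVP in the gas phase. After that comes a reaction energy of -57.3 kcal/mol in electronic energy between the separate, relaxed molecules of the two sides at PBE0-D3(BJ)/def2-SVP//B3LYP-D3(BJ)/def2-SVP in the gas phase. The fourth entry is a reaction energy of -45.5 kcal/mol in electronic energy between the separate, relaxed molecules of the two sides at M06-2X/def2-TZVP//B3LYP-D3(BJ)/def2-SVP in the gas phase, and the fifth is a reaction energy of -48.2 kcal/mol in electronic energy between the separate, relaxed molecules of the two sides at ωB97M-V/def2-TZVP//B3LYP-D3(BJ)/def2-SVP in the gas phase.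

Now the shifts in the barrier, in the same order of levels. Set against B3LYP-D3(BJ)/def2-SVP, B3LYP-D3(BJ)/6-31G(d)//B3LYP-D3(BJ)/def2-SVP moves the barrier, counted from the separated molecules, by 0.2 kcal/mol, which counts as about the same, both in electronic energy in the gas phase. Set against B3LYP-D3(BJ)/def2-SVP, PBE0-D3(BJ)/def2-SVP//B3LYP-D3(BJ)/def2-SVP lowers the barrier, counted from the separated molecules, by 1.7 kcal/mol, both in electronic energy in the gas phase. Set against B3LYP-D3(BJ)/def2-SVP, M06-2X/def2-TZVP//B3LYP-D3(BJ)/def2-SVP raises the barrier, counted from the separated molecules, by 6.3 kcal/mol, both in electronic energy in the gas phase. Set against B3LYP-D3(BJ)/def2-SVP, ωB97M-V/def2-TZVP//B3LYP-D3(BJ)/def2-SVP raises the barrier, counted from the separated molecules, by 7.1 kcal/mol, both in electronic energy in the gas phase.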